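Student: In `O=[C:5]([CH:8]=[N+:1]=[N-:2])[CH2:9]C(F)F>>[N:2]#[N:1].O=[C:5]=[CH:8][CH2:9]C(F)F`, which bonds have to be made and broken, and what sits at each reacting atom?

Tutor: C9-C8 has to form, and C9-C5 and C8-N1 have to break. The step drawn here, read from left to right, is a Wolff rearrangement. Take the reactant `[N-:2]=[N+:1]=[CH:8][C:5](=O)[CH2:9]C(F)F` atom by atom. It is a diazo ketone. C5 is the carbonyl carbon, double-bonded to oxygen and single-bonded to two carbons, C8 and C9. C8 carries one hydrogen and is double-bonded to N1, and N1 is double-bonded to the terminal nitrogen N2. As drawn, N1 bears a formal positive charge and N2 a formal negative charge, and the molecule as a whole is neutral. C9 is a methylene carbon, and its other neighbour is the carbon of a difluoromethyl group, which bears two fluorine atoms and one hydrogen. That group stays attached to C9, and none of its own bonds changes.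

Now the changes. C9 starts out bonded to C5, and C5 is bonded to C8. The C9-C5 bond breaks and the new C9-C8 bond forms, in the same step in which the C8-N1 bond breaks. N1 and N2 become the separate molecule `[N:2]#[N:1]`, dinitrogen, and N1-N2, drawn double in the diazo group, is a triple bond there. The other product, `O=[C:5]=[CH:8][CH2:9]C(F)F`, is a ketene. New in it are the C9-C8 bond and the C5-C8 double bond: C5 now bears two double bonds, one to oxygen and one to C8, and C8 bears its hydrogen and C9.

Both barriers count from the reactant at its lowest located minimum, at B3LYP-D3(BJ)/def2-SVP in the gas phase, with geometries and harmonic frequencies of that level; in this class one molecule passes through the saddle point. Added here is the change in zero-point energy, the energy that a molecule's vibrations keep even at absolute zero. The barrier goes from 44.6 kcal/mol in electronic energy to 40.8 kcal/mol with zero-point energy: by -3.8 kcal/mol. In the 104 reactions counted for this class the median correction is -3.6 kcal/mol, four in five from -3.9 kcal/mol to -3.3 kcal/mol. A margin of 0.3 kcal/mol around the electronic barrier less 3.6 kcal/mol took in at least four in five of these reactions: keep it for a further reaction. Here: 44.6 kcal/mol less 3.6 kcal/mol leaves 41.0 kcal/mol, against 40.8 kcal/mol computed: 0.2 kcal/mol apart, inside the margin. This step's electronic barrier is better taken from ωB97M-V/def2-TZVP, which on the same geometries gives 34.1 kcal/mol.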